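In `C=[CH:1][NH:2]CC(O)[C:8](N)=[O:7]>>C=[CH:1][O:7][C:8]1(N)C(O)C[NH:2]1`, N2-C8 and C1-O7 are the bonds to make, N2-C1 is the bond to break, and C8-O7 drops to a single bond. In this step, as in every member of its class, a carbon-nitrogen bond forms, a carbon-oxygen bond forms, a carbon-nitrogen bond breaks and a carbon-oxygen double bond becomes a single bond; the members are steps that start from one molecule, all from two public data sets and recomputed here. For the class it counts which bonds change and which of them share an atom, nothing else in the molecule; no member has more than 9 non-hydrogen atoms.

The reactant is an open chain. N2 is a secondary amine nitrogen: it bears one hydrogen, the vinyl group through C1, and a methylene group. That methylene is joined to a carbon with a hydroxyl group, and this carbon is joined in turn to C8. C8 is the carbonyl carbon of a primary amide, bearing O7 and an amino group. C1 is the inner carbon of the vinyl group, with one hydrogen and a double bond to the terminal methylene. The product holds a new four-membered ring, made up of N2, C8 and the two carbons between them. In it C8 bears N2, O7, the amino group and the hydroxyl-bearing ring carbon. O7 is an ether oxygen joining C8 to C1, and N2 bears one hydrogen, C8 and the ring methylene. At the saddle point, N2, C8, O7 and C1 are the reacting atoms of a ring of four atoms.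

B3LYP-D3(BJ)/def2-SVP, gas phase, for energies, geometries and harmonic frequencies alike; in this class one molecule passes through the saddle point, and both barriers count from the minimum at the reactant end of the path. Zero-point energy is what a molecule's vibrations keep at absolute zero; a barrier takes in its change from starting point to saddle point. For this step the calculation gives 88.1 kcal/mol in electronic energy and 86.7 kcal/mol with zero-point energy: its correction is -1.4 kcal/mol. Counted over 104 of the class's steps, the correction has a median of -1.8 kcal/mol; the middle four fifths reach from -3.2 kcal/mol to -0.8 kcal/mol; the step told here lies inside that range. A margin of 1.4 kcal/mol around the electronic barrier less 1.8 kcal/mol took in at least four in five of these steps: keep it for a further step. Tried on this step: 88.1 kcal/mol with 1.8 kcal/mol taken off comes to 86.3 kcal/mol; the calculation gives 86.7 kcal/mol: 0.4 kcal/mol off, inside the margin.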